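For the step `FC(F)(F)[C:2]([CH:7]=[C:3]=[O:10])=[O:1].Fc1ccc([C:5]#[CH:6])cc1>>Fc1ccc(-[c:5]2[c:3](=[O:10])[cH:7][c:2](C(F)(F)F)[o:1][cH:6]2)cc1`, which bonds change between the labelled atoms, how high is the barrier, and where does that barrier stand among steps of its class?

In the alpha-oxoketene `[O:10]=[C:3]=[CH:7][C:2](=[O:1])C(F)(F)F`, C2 is a ketone carbon: it carries the trifluoromethyl group and the oxygen O1, and it is joined to C7. C7 bears one hydrogen and links C2 to the ketene carbon C3, which carries O10. In the alkyne `[CH:6]#[C:5]c1ccc(F)cc1`, C5 carries the para-fluorophenyl group, and C6 is the terminal carbon with its hydrogen. As drawn, from left to right, this step is a [4+2] cycloaddition of an alpha-oxoketene with an alkyne to a 4H-pyran-4-one.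

The atoms O1, C2, C7 and C3 make up a chain in the alpha-oxoketene, with O1 and C3 at its ends. The alkyne contributes C5 and C6. Two bonds form. O1-C6 is a new bond from the ketone oxygen to the terminal alkyne carbon. C3-C5 is a new bond from the ketene carbon to the alkyne carbon that bears the para-fluorophenyl group. Within the chain, O1-C2 drops to a single bond, C2-C7 rises to a double bond and C7-C3 drops to a single bond. The triple bond C6-C5 drops to a double bond. O10 is drawn doubly bonded to C3 on both sides of the arrow. The product `[O:10]=[c:3]1[cH:7][c:2](C(F)(F)F)[o:1][cH:6][c:5]1-c1ccc(F)cc1` holds a new six-membered ring with O1 as its one oxygen. In that ring C3 is the carbonyl carbon, C2 keeps the trifluoromethyl group, C5 keeps the para-fluorophenyl group and C6 keeps its hydrogen.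

On geometries from B3LYP-D3(BJ)/def2-SVP throughout: electronic energies in the gas phase, with barriers from the separated molecules. This step's barrier is 16.0 kcal/mol at B3LYP-D3(BJ)/def2-SVP and 23.7 kcal/mol at ωB97M-V/def2-TZVP: it moves by +7.7 kcal/mol. Of its class 47 steps are computed alike: for them that move has a median of +7.3 kcal/mol, and eight of ten lie between +6.1 kcal/mol and +8.3 kcal/mol: this step lies inside that span. A next step of this class computed alike: its barrier at B3LYP-D3(BJ)/def2-SVP plus the class's median, give or take 1.2 kcal/mol, is what to expect at ωB97M-V/def2-TZVP: it held in eight of ten or more of these steps. Held against this step: the sum, 23.3 kcal/mol, lies 0.4 kcal/mol from the barrier at ωB97M-V/def2-TZVP, 23.7 kcal/mol: inside the allowance.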